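`CCC[C@H:1]([CH3:4])[O:8][C:9](SC)=[S:7]`

How far along its path does the saddle point of this step lie, how does that go with the reaction energy inside its class and from class to class, and does this step go with its class?

C1 of the reactant carries a propyl chain, one hydrogen, the methyl group C4 and the oxygen O8, in the reaction as drawn, `CCC[C@H:1]([CH3:4])[O:8][C:9](SC)=[S:7]>>CCC[CH:1]=[CH2:4].CS[C:9](=[O:8])[SH:7]`. The step drawn here, read from left to right, is a Chugaev elimination.

C1 is drawn as a stereocentre with a defined configuration, and its two carbon neighbours are the propyl chain and C4. C4 bears three hydrogens, H4 among them, and no other group. O8 links C1 to C9, the carbon of a thiocarbonyl group. C9 bears three groups: O8, the doubly bonded sulfur S7 and a methylthio group. The methylthio group on C9 and the propyl chain on C1 appear unchanged in the products.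

One molecule goes in and two come out. The alkene `[CH2:4]=[CH:1]CCC` holds the five carbons of the chain, with C1 and C4 as its double bond: C4 is a methylene end, and C1 bears the propyl chain and one hydrogen. The second product, `CS[C:9](=[O:8])[SH:7]`, holds C9 with O8 as a carbonyl oxygen, S7 as a thiol sulfur carrying the former H4, and the methylthio group.

H4 passes from carbon to sulfur: H4-C4 breaks and H4-S7 forms. C1-O8 breaks, and this parts the two products. Two bonds thus break and one forms. Three other bonds change their order in the same step. C4-C1 rises to a double bond. O8-C9 rises to a double bond, and C9-S7 drops to a single bond. At the saddle point the reacting atoms H4, C4, C1, O8, C9 and S7 form a ring of six atoms. The question now concerns how far H4-S7, H4-C4 and C1-O8 have come at that point.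

Counted from the minimum at the reactant end of the path, the energies are electronic, at B3LYP-D3(BJ)/def2-SVP in the gas phase; how far a bond has come is measured by the share made of its change in Wiberg bond order from end to end of the path. The barrier comes to 30.9 kcal/mol, the reaction energy to +6.1 kcal/mol. The saddle point in numbers: H4-S7 1.86 Å (bond order 0.29), H4-C4 1.22 Å (bond order 0.62) and C1-O8 2.14 Å (bond order 0.26). On the mean the three forming and breaking bonds have come 45% of their way at the saddle point; the 42 steps of its class computed alike show a median of 45%, eight of ten between 40% and 50%: this step lies inside that span. Halved at the median of their reaction energies, +2.6 kcal/mol, these steps show a median of 41% at the saddle points of the half with the lower reaction energies and of 48% in the other half: in this class the bonds have come less far at the saddle points of the steps with the lower reaction energies; this step is of the half with the higher reaction energies. Its class beside two others computed alike, in the order of their median reaction energies; each gives that median and the median of how far the bonds have come at the saddle points: 158 steps of the kind a 1,3-dipolar cycloaddition of an azimine to an alkyne: -51.5 kcal/mol, 30%; 195 steps of the kind a rearrangement of an isocyanide to a nitrile: -19.3 kcal/mol, 61%; this step's own class, 42 steps: +2.6 kcal/mol, 45%.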